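The forecaster saw the structures and the bonds that change, and it saw no number of the calculation. The reaction as drawn is `COC[C@@H:4]1[C:6](=O)[C:7](C)=[C:5]1C>>COC/[CH:4]=[C:5](/C)[C:7](C)=[C:6]=O`. The reactant holds a four-membered ring. Going round it, one meets C4, C6, C7 and C5. C4 is the saturated ring carbon; it bears a hydrogen and the methoxymethyl group. C6 is the carbonyl carbon, and C5 and C7 are joined by the ring double bond, each with a methyl group. On the right the ring is gone: C6-C4 breaks, C5-C4 rises to a double bond, C6-C7 rises to a double bond and C7-C5 drops to a single bond. As drawn, from left to right, this step is an electrocyclic ring opening of a cyclobutenone to a vinylketene.

How high should the climb be, and what should the saddle point look like? The forecaster judged the substituents to be moderate in their effect. It reasoned that the methyl groups on C5 and C7 would help the opening only slightly. It thought the methoxymethyl group on C4 would be a weak assistant, with no heteroatom directly on that carbon. The barrier should therefore sit in the range of a plain cyclobutenone. The forecaster reasoned that the release of the ring would counterbalance the instability of the ketene. It expected a step close to thermoneutral, and that would place the transition state centrally on the path. At that point C6-C4 should be stretched beyond a normal single bond, and it should not yet be severed.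

Now the breaking bond. In the calculation the path runs from a C6-C4 distance of 1.57 Å at the reactant end of the path to a C6-C4 distance of 2.14 Å at the transition state. The forecast of 2.10 Å for C6-C4 was 0.04 Å too short, which counts as a hit.

How far have the changing bonds come at the saddle point? The charges are IAO charges and the bond orders are of Wiberg's kind, in the IAO basis, at B3LYP-D3(BJ)/def2-SVP. The saddle point has a bond order of 0.39 for C6-C4 at the transition state, beside a bond order of 1.34 for C6-C7. On the side of C5 the structure has a bond order of 1.32 for C5-C4 and a bond order of 1.34 for C7-C5. C6-C4 has made 60% of its change in bond order. Along the path the bonds change in one stage. The blind forecast that the transition state would be central does not hold: this is a late transition state.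

What of the charges on C6 and C4? C6 carries 0.37 e on C6 at the reactant end of the path and then 0.38 e on C6 at the transition state. C4 carries -0.18 e on C4 at the reactant end of the path and then -0.25 e on C4 at the transition state.

Then the energies, which come in only now that the geometry is settled. What follows is free energy (harmonic, 1 M) at PBE0-D3(BJ)/def2-TZVP on geometries from B3LYP-D3(BJ)/def2-SVP in the gas phase wherever nothing else is named, with each barrier counted from the minimum at the reactant end of the path. For the step as a whole, the calculation yields a reaction energy of 5.8 kcal/mol in free energy (harmonic, 1 M) between the minima at the two ends of the path at PBE0-D3(BJ)/def2-TZVP//B3LYP-D3(BJ)/def2-SVP in the gas phase. At this level and between these minima, the step is more uphill than the nearly thermoneutral one that the forecaster expected.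

How much does a continuum around the molecule move the climb? Four continuum treatments answer this. Going from the gas phase to a conductor-like polarizable continuum model of acetonitrile at B3LYP-D3(BJ)/def2-SVP, in electronic energy, moves the barrier, counted from the reactant at its lowest located minimum, by 0.8 kcal/mol, which counts as about the same. Going from the gas phase to the SMD (solvation model based on density) continuum model of acetonitrile at B3LYP-D3(BJ)/def2-SVP, in electronic energy, raises the barrier, counted from the reactant at its lowest located minimum, by 1.1 kcal/mol. Going from the gas phase to a conductor-like polarizable continuum model of toluene at B3LYP-D3(BJ)/def2-SVP, in electronic energy, moves the barrier, counted from the reactant at its lowest located minimum, by 0.5 kcal/mol, which counts as about the same. Going from the gas phase to the SMD (solvation model based on density) continuum model of toluene at B3LYP-D3(BJ)/def2-SVP, in electronic energy, moves the barrier, counted from the reactant at its lowest located minimum, by 0.9 kcal/mol, which counts as about the same.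

And how high is the barrier itself, on each functional and basis set tried? The barrier in free energy (harmonic, 1 M) above the minimum at the reactant end of the path in the gas phase, always with the saddle point and the minima on both sides as optimised at B3LYP-D3(BJ)/def2-SVP, comes to 24.6 kcal/mol at B3LYP-D3(BJ)/def2-SVP, 22.9 kcal/mol at B3LYP-D3(BJ)/def2-TZVP, 26.9 kcal/mol at M06-2X/def2-TZVP, 28.6 kcal/mol at ωB97X-D/def2-TZVP and 25.9 kcal/mol at PBE0-D3(BJ)/def2-TZVP. The blind forecast of 26.0 kcal/mol for the barrier in free energy (harmonic, 1 M) above the minimum at the reactant end of the path at PBE0-D3(BJ)/def2-TZVP//B3LYP-D3(BJ)/def2-SVP in the gas phase was 0.1 kcal/mol too high, which counts as a hit.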